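I start with what is drawn. The azomethine ylide is `CC(C)/[CH:9]=[N+:4](/C)[CH2-:3]` and the alkyne is `OC[C:5]#[CH:2]`. C9 carries an isopropyl group and one hydrogen. It is double-bonded to N4, which bears the positive charge and a methyl group. N4 also joins C3. That carbon is a bare methylene end with the negative charge. The alkyne has two different ends as well. C5 carries the hydroxymethyl group. C2 carries a hydrogen and nothing else.

Each ylide end must meet an alkyne end, and a ring of five atoms closes through N4. I see two ways to pair them. I call one pairing the first path: `CC(C)/[CH:9]=[N+:4](/C)[CH2-:3].OC[C:5]#[CH:2]>>CC(C)[C@@H:9]1[N:4](C)[CH2:3][CH:2]=[C:5]1CO`. Here C9-C5 forms and C3-C2 forms. Its name is substituted carbon at substituted carbon, and its product is `CC(C)[C@H]1C(CO)=CCN1C`. The other pairing is the second path: `CC(C)/[CH:9]=[N+:4](/C)[CH2-:3].OC[C:5]#[CH:2]>>CC(C)[C@H:9]1[N:4](C)[CH2:3][C:5](CO)=[CH:2]1`. Here C9-C2 forms and C3-C5 forms. Its name is substituted carbon at unsubstituted carbon, and its product is `CC(C)[C@@H:9]1[CH:2]=[C:5](CO)[CH2:3][N:4]1C`. In both, C9-N4 drops to a single bond and C5-C2 drops from a triple to a double bond.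

Which pairing should come with the lower barrier? I take the reasoning from the structures alone. The forecaster reasoned that the filled orbital of the ylide would push into the empty orbital of the alkyne. It reasoned that the alkyl group on C9 would make that end the more nucleophilic one. The forecaster thought that the hydroxymethyl group would leave C2 as the electron-poorer end, with the larger coefficient in the empty orbital. The forecaster argued that C9 should bond to C2. It reasoned that the first path would bring the isopropyl group and the hydroxymethyl group into contact on adjacent ring carbons. The forecaster expected that the second path would have the lower barrier, and it judged that the gap would be clear.

Unless something else is named, an energy here is an electronic energy at ωB97M-V/def2-TZVP on geometries from B3LYP-D3(BJ)/def2-SVP in the gas phase and a barrier is counted from the separated molecules. On the two barriers: the blind forecast that the substituted carbon at unsubstituted carbon path would have the lower barrier holds: the barrier in electronic energy above the separated molecules at ωB97M-V/def2-TZVP//B3LYP-D3(BJ)/def2-SVP in the gas phase on the substituted carbon at substituted carbon path, -0.4 kcal/mol, is higher than that on the substituted carbon at unsubstituted carbon path, -1.8 kcal/mol. The blind forecast of 2.5 kcal/mol for the gap by which the substituted carbon at unsubstituted carbon path would lie below the other, both barriers taken in electronic energy above the separated molecules at ωB97M-V/def2-TZVP//B3LYP-D3(BJ)/def2-SVP in the gas phase, came out 1.1 kcal/mol too large, which counts as a hit.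

Now I walk to the saddle points. In both paths the reacting atoms form a ring of five atoms at the transition state. I take the first path. In the optimised structure, C9-C5 at the transition state of the substituted carbon at substituted carbon path, 2.60 Å, is longer than C3-C2, 2.46 Å. I turn to the second path. Its saddle point has this pair: C9-C2 at the transition state of the substituted carbon at unsubstituted carbon path, 2.52 Å, and C3-C5, 2.54 Å, are about the same.

I set the two paths side by side, and the substituted carbon at unsubstituted carbon path is favoured over the substituted carbon at substituted carbon path, of the paths computed. I commit to the gap as computed. The barrier in electronic energy above the separated molecules at ωB97M-V/def2-TZVP//B3LYP-D3(BJ)/def2-SVP in the gas phase of the substituted carbon at unsubstituted carbon path lies 1.4 kcal/mol below that of the substituted carbon at substituted carbon path.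

What sets the two transition states apart? Bond orders are Wiberg bond orders in the IAO basis, at B3LYP-D3(BJ)/def2-SVP. How far have the forming bonds come? The mean share of their change in bond order that the two forming bonds have made at the transition state of the substituted carbon at substituted carbon path, 18%, and that at the transition state of the substituted carbon at unsubstituted carbon path, 17%, are about the same. The transition state is early in both paths. I look inside each saddle point next. At the transition state of the substituted carbon at substituted carbon path, C3-C2 and C9-C5 are about equally far along. C9-C2 and C3-C5 are about equally far along at the transition state of the substituted carbon at unsubstituted carbon path. One measure puts the pair of bonds on a single scale: the synchronicity at the transition state of the substituted carbon at substituted carbon path, 0.90, is smaller than that at the transition state of the substituted carbon at unsubstituted carbon path, 0.98.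

Now the products. The reaction energy in electronic energy between the separate, relaxed molecules of the two sides at ωB97M-V/def2-TZVP//B3LYP-D3(BJ)/def2-SVP in the gas phase on the substituted carbon at substituted carbon path, -88.6 kcal/mol, and that on the substituted carbon at unsubstituted carbon path, -88.7 kcal/mol, are about the same.

Last, I take the barriers once more. The barrier in electronic energy above the separated molecules at B3LYP-D3(BJ)/def2-SVP in the gas phase on the substituted carbon at substituted carbon path, -3.3 kcal/mol, and that on the substituted carbon at unsubstituted carbon path, -4.2 kcal/mol, are about the same.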